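`C=[CH:8][CH2:1][NH:3]C(N)=O`

In the starting allylurea the reacting carbon C1 carries C8 of a vinyl group, the nitrogen N3 and two hydrogens, one of them H1, and N3 carries one hydrogen and the urea's carbonyl carbon, which also bears an amino group: `C=[CH:8][CH2:1][NH:3]C(N)=O>>[H]/[C-:1]=[NH+:3]\C(N)=O.C=[CH2:8]`. A class here gathers steps in which the same bonds change; in this step a carbon-hydrogen bond forms, a carbon-carbon bond breaks, a carbon-hydrogen bond breaks and a carbon-nitrogen single bond becomes a double bond; its fellow members are steps that start from one molecule, from two public data sets, recomputed here. Of a structure only the changing bonds, and which of them have an atom in common, decide on membership; 10 non-hydrogen atoms is the largest member's size. C8 is the inner carbon of the vinyl group, with one hydrogen of its own and a double bond to the terminal methylene. C1 is the only saturated carbon in the molecule, and it stands between C8 and N3. In this step H1 passes from C1 to C8: C1-H1 breaks and C8-H1 forms. C1-C8 breaks as well, separating the vinyl carbons from the rest of the molecule, and one molecule gives two. The two vinyl carbons leave as ethylene, with the former H1 now on C8. In the other product C1-N3 rises to a double bond; C1 bears one hydrogen and a formal negative charge, and N3 bears one hydrogen, the carbonyl carbon and a formal positive charge. At the saddle point C1, C8 and H1 form a three-membered ring, and N3 lies outside it. Gas phase, electronic energies, barriers from the minimum at the reactant end of the path; the geometries come from B3LYP-D3(BJ)/def2-SVP. Between B3LYP-D3(BJ)/def2-SVP and ωB97M-V/def2-TZVP this step's barrier moves by +3.2 kcal/mol: from 83.2 kcal/mol to 86.4 kcal/mol. The 94 steps of its class computed alike show +5.3 kcal/mol in the median for that change, eight of ten between +0.8 kcal/mol and +9.3 kcal/mol: this step lies inside that span. For a next step of this class computed alike, add the class's median to its barrier at B3LYP-D3(BJ)/def2-SVP and allow 4.5 kcal/mol either way for the barrier at ωB97M-V/def2-TZVP: it held in eight of ten or more of these steps. With nothing added this step's barriers at B3LYP-D3(BJ)/def2-SVP and at ωB97M-V/def2-TZVP lie 3.2 kcal/mol apart; adding the median gives 88.5 kcal/mol and leaves 2.1 kcal/mol: within the allowance. This step is itself among the 94 steps counted.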